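Let us begin with the ring on the board, `C[C@H:7]1[C:9](c2ccccc2)=[CH:6][CH2:4][S:3]1(=O)=O`. C7 carries a methyl group and a hydrogen, and it is bonded to S3. C9, its neighbour in the ring, carries a phenyl group and is joined by a double bond to C6. C6 carries one hydrogen and is bonded to C4, a plain methylene, and C4 is bonded to S3. S3 itself bears two oxygens. The ring has five members. So the sulfur stands between two carbons that differ: one has a methyl group on it and a phenyl group next door, the other has neither.

Now let us write the step out in full: `C[C@H:7]1[C:9](c2ccccc2)=[CH:6][CH2:4][S:3]1(=O)=O>>C/[CH:7]=[C:9](/c1ccccc1)[CH:6]=[CH2:4].O=[S:3]=O`. The step drawn here, read from left to right, is a cheletropic loss of sulfur dioxide from a 3-sulfolene to a diene. We can set the two sides against each other and list what has to change. C7-S3 breaks and C4-S3 breaks, and S3 leaves with its two oxygens. C7-C9 rises to a double bond. C6-C4 rises to a double bond. C9-C6 drops to a single bond. Two bonds break, and the other three only change their order. On the right-hand side the methyl group is still on C7 and the phenyl group is still on C9.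

Before we look at any number, let us set out what a forecaster expected from these drawings alone. The forecaster reasoned that the step would be a pericyclic event with a single transition state, and that it would run in one stage. The forecaster argued that the two carbon-sulfur bonds would not be equivalent. A secondary carbon such as C7 should carry developing radical or positive character better than the methylene C4. The forecaster mistakenly held that the phenyl group on C9 would delocalize charge or spin on that side as well, but C9 is the middle carbon of the allyl unit that breaking C7-S3 would leave, so charge or spin at C7 spreads to C6 and not into the phenyl group. On that premise both effects would weaken C7-S3, and the forecaster concluded that C7-S3 would change before C4-S3. The forecaster pictured both bonds breaking within the same event. The forecaster thought that the methyl and phenyl groups would stabilise the developing diene character and would lower the barrier somewhat. The forecaster judged the step to be roughly thermoneutral in electronic energy, and it concluded that the transition state would sit at a central position on the path.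

Now we walk the path from the reactant end. Unless something else is named, an energy here is an electronic energy at B3LYP-D3(BJ)/def2-SVP in the gas phase, and a barrier is counted from the minimum at the reactant end of the path. By bond order is meant the Wiberg bond order in the IAO basis, by charge the IAO charge. The things to watch are the two carbon-sulfur bonds, and we keep our eyes on them all the way along. We stop on the climb and look at both of them: 27% into the stretch of the path in which the bonds change, the electronic energy at B3LYP-D3(BJ)/def2-SVP in the gas phase stands at 18.0 kcal/mol above the minimum at the reactant end of the path; C7-S3 is 1.95 Å long (bond order 0.64), C4-S3 is 2.19 Å long (0.51).

Next we go to the top of the profile. Where on the stretch does the saddle point stand? The transition state lies at 53% of the stretch of the path in which the bonds change. The blind forecast that the transition state would be central holds: judged by how far the bond changes have come, the transition state is central.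

How high is the top? The climb comes out as a barrier of 23.9 kcal/mol in electronic energy above the minimum at the reactant end of the path at B3LYP-D3(BJ)/def2-SVP in the gas phase. Right beside it we set a barrier of 38.6 kcal/mol in electronic energy above the minimum at the reactant end of the path at ωB97M-V/def2-TZVP//B3LYP-D3(BJ)/def2-SVP in the gas phase. As for the height, the blind forecast of 31.0 kcal/mol for the barrier in electronic energy above the minimum at the reactant end of the path at B3LYP-D3(BJ)/def2-SVP in the gas phase lies 7.1 kcal/mol over the calculated value.

Do the two carbon-sulfur bonds change together or one after the other? C4-S3 reaches half of its change at 41% of the stretch of the path in which the bonds change, and C7-S3 reaches half of its change at 56% of that stretch. C4-S3 is further along than C7-S3 at the transition state. The sequence: the blind forecast that C7-S3 would change before C4-S3 along the path does not hold: along the path C4-S3 changes before C7-S3. Taking the profile from end to end, the forecast that the path would run in one stage holds: the path runs in one stage.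

Past the saddle point we look at the same two bonds once more: 99% into the stretch of the path in which the bonds change, the electronic energy at B3LYP-D3(BJ)/def2-SVP in the gas phase stands at 12.9 kcal/mol above the minimum at the reactant end of the path; C7-S3 is 2.71 Å long (bond order 0.09), C4-S3 is 2.93 Å long (0.04). The point at 99% of that stretch is not the path's end: its energy stands 9.8 kcal/mol above the minimum at the product end of the path. Over the step as a whole the calculation gives a 3.1 kcal/mol reaction energy in electronic energy between the minima at the two ends of the path at B3LYP-D3(BJ)/def2-SVP in the gas phase. This step's reaction energy is better taken from ωB97M-V/def2-TZVP, which on the same geometries gives +16.5 kcal/mol.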